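`C[C:8](N)([CH2:3]O)[CH2:7][O:2]N`

A methyl group, an amino group and two methylene carbons sit on the quaternary carbon C8 in the reaction `C[C:8](N)([CH2:3]O)[CH2:7][O:2]N>>C[C:8](N)([O:2]N)[CH2:7][CH2:3]O`. Sorted by what happens to the bonds, this step stands with steps that start from one molecule, from two public data sets, recomputed alike, in which likewise a carbon-carbon bond forms, a carbon-oxygen bond forms, a carbon-carbon bond breaks and a carbon-oxygen bond breaks. For the class it counts which bonds change and which of them share an atom, nothing else in the molecule; no member has more than 10 non-hydrogen atoms. The reactant `C[C:8](N)([CH2:3]O)[CH2:7][O:2]N` is an acyclic molecule with no formal charge on any atom. C3 is a methylene carbon bearing a hydroxyl group, and C7 is a methylene carbon bearing O2, which in turn bears an amino group. The reacting atoms C3, C7 and O2 all lie within two bonds of C8. In the step, C8-C3 breaks and C7-C3 forms, and C7-O2 breaks and C8-O2 forms: C3 and O2 trade places between C7 and C8. At the saddle point the reacting atoms C3, C7, O2 and C8 form a ring of four atoms. The product `C[C:8](N)([CH2:7][CH2:3]O)[O:2]N` has a new chain of C7 and C3 ending in the hydroxyl group, and C8 now bears O2, with its amino group, in place of C3. Electronic energies in the gas phase, barriers from the minimum at the reactant end of the path; both levels on geometries from B3LYP-D3(BJ)/def2-SVP. 77.1 kcal/mol at B3LYP-D3(BJ)/def2-SVP, 83.3 kcal/mol at ωB97M-V/def2-TZVP: this step's barrier moves by +6.2 kcal/mol between the two. Among the 95 steps of its class computed alike the median move is +4.9 kcal/mol; between +1.5 kcal/mol and +8.1 kcal/mol lie eight of ten: this step lies inside that span. With the median of the class added, the barrier at B3LYP-D3(BJ)/def2-SVP met the one at ωB97M-V/def2-TZVP within 3.4 kcal/mol in eight of ten or more of the counted steps; the same sum and allowance serve for a next step computed alike. On this step itself the barrier at B3LYP-D3(BJ)/def2-SVP lies 6.2 kcal/mol from the one at ωB97M-V/def2-TZVP; the median added brings it to 82.0 kcal/mol, 1.3 kcal/mol away: within the allowance. The 95 steps counted include this step.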